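`FC(F)(F)[C:5]#[N+:9][S-:2].CC(C)(C)[C:4]#[CH:7]`

The bonds to be made are C5-C4 and S2-C7, and the bonds that give up their triple character are C5-N9 and C4-C7, in the reaction `FC(F)(F)[C:5]#[N+:9][S-:2].CC(C)(C)[C:4]#[CH:7]>>CC(C)(C)[c:4]1[c:5](C(F)(F)F)[n:9][s:2][cH:7]1`. The step drawn here, read from left to right, is a 1,3-dipolar cycloaddition of a nitrile sulfide to an alkyne. The nitrile sulfide `FC(F)(F)[C:5]#[N+:9][S-:2]` is built on the chain C5, N9, S2. C5 is joined to N9 by a triple bond and carries a trifluoromethyl group as its one other substituent. N9 bears the formal positive charge and is bonded to C5 and S2. S2 is the terminal atom, bears the formal negative charge and has N9 as its sole neighbour. The second molecule, `CC(C)(C)[C:4]#[CH:7]`, is a terminal alkyne, tert-butylacetylene. Its triple bond joins C4 and C7. C4 carries the tert-butyl group, a quaternary carbon with three methyl groups, and C7 carries one hydrogen. The two ends of the three-atom chain, C5 and S2, are the atoms that take on new neighbours, and the two alkyne carbons supply them: C5 meets C4, the carbon with the tert-butyl group, and S2 meets C7, the carbon with the hydrogen. N9 receives no new neighbour and stays between C5 and S2. The new C5-C4 and S2-C7 bonds close a five-membered ring of S2, N9, C5, C4 and C7, an isothiazole, neutral as drawn, with the formal charges of the nitrile sulfide gone. In this ring the trifluoromethyl group on C5 and the tert-butyl group on C4 stand on neighbouring atoms, and C7 keeps its hydrogen. The geometries come from B3LYP-D3(BJ)/def2-SVP; the barriers, electronic energies in the gas phase, count from the separated molecules. This step's barrier reads 6.4 kcal/mol at B3LYP-D3(BJ)/def2-SVP and 10.9 kcal/mol at ωB97M-V/def2-TZVP, a move by +4.5 kcal/mol. Of its class 298 steps are computed alike: for them that move has a median of +3.9 kcal/mol, and eight of ten lie between +3.2 kcal/mol and +5.3 kcal/mol: this step lies inside that span. A next step of this class computed alike: its barrier at B3LYP-D3(BJ)/def2-SVP plus the class's median, give or take 1.4 kcal/mol, is what to expect at ωB97M-V/def2-TZVP: it held in eight of ten or more of these steps. This step's own sum, 10.3 kcal/mol, misses its barrier at ωB97M-V/def2-TZVP by 0.6 kcal/mol: within the allowance.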